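In `CCO[C@H:2](C)[CH2:8][N+:5](C)(C)[O-:9]>>CCO[C:2](C)=[CH2:8].C[N:5](C)[OH:9]`, H2-O9 forms. H2-C2 breaks and C8-N5 breaks. The step drawn here, read from left to right, is a Cope elimination. The reactant, `CCO[C@H:2](C)[CH2:8][N+:5](C)(C)[O-:9]`, is a tertiary amine oxide. N5 carries the formal positive charge and holds two methyl groups, the formally negative oxygen O9 and the methylene carbon C8. C8 bears two hydrogens besides N5 and is joined directly to C2. C2 is a drawn stereocentre, and its four substituents are H2, a methyl group, C8 and the oxygen of an ethoxy group. The hydrogen that O9 has to collect sits on the carbon next to the one bound to nitrogen, and that same carbon carries the ether oxygen. Two products come out of the step. In the enol ether `[CH2:8]=[C:2](C)OCC`, C2-C8 rises to a double bond, C2 bears the methyl and ethoxy groups, and C8 is a terminal methylene. In the neutral hydroxylamine `C[N:5](C)[OH:9]`, O9 bears the former H2 and N5 has lost its formal charge.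

Electronic energies in the gas phase, barriers from the reactant at its lowest located minimum; both levels on geometries from B3LYP-D3(BJ)/def2-SVP. This step's barrier reads 23.0 kcal/mol at B3LYP/def2-SVP and 23.7 kcal/mol at B3LYP-D3(BJ)/def2-SVP, a move by +0.7 kcal/mol. Eight of ten of the 58 steps of its class computed alike show a move between -0.2 kcal/mol and +1.3 kcal/mol, with a median of +0.6 kcal/mol: this step lies inside that span. The class's median move, +0.6 kcal/mol, is smaller than the allowance, so it is the allowance that counts; for a next step computed alike expect the barrier at B3LYP-D3(BJ)/def2-SVP within 0.8 kcal/mol of its barrier at B3LYP/def2-SVP plus the class's median: it held in eight of ten or more of these steps. 0.7 kcal/mol is this step's miss with nothing added, 0.1 kcal/mol its miss with the median added (23.0 kcal/mol gives 23.6 kcal/mol, against 23.7 kcal/mol at B3LYP-D3(BJ)/def2-SVP); the second is within the allowance. This step belongs to the 58 steps counted. This step's barrier is better taken from ωB97M-V/def2-TZVP, which on the same geometries gives 32.6 kcal/mol.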